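Student: What does a hydroxy group on the migrating carbon do to the barrier of this shift from oxygen to nitrogen?

Tutor: Start with what the drawings tell you. The hydroxy member is `CC(O)[NH:1][O:6][CH2:2]O` and the hydrogen member is `CC(O)[NH:1][O:6][CH3:2]`. In both, N1 carries a hydrogen and a hydroxyethyl group, O6 is bonded to N1, and C2 hangs on O6. The bond C2-O6 breaks and the bond C2-N1 forms, while nitrogen and oxygen remain joined. The product, `C[C@H](O)[N@@H+:1]([O-:6])[CH2:2]O` for the hydroxy member, has a formal positive charge on nitrogen and a formal negative charge on oxygen. The one change sits directly on C2, the atom that gives up one bond and takes on another: a hydrogen there in one member, a hydroxy group in the other.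

From the structures alone, the forecaster pictured C2 bridging the two heteroatoms at the transition state. It reasoned that the bridging carbon would become short of electrons. The forecaster argued that a lone pair of the hydroxy oxygen could feed into that carbon, whereas the methyl carbon would have no such help. It thought that the two oxygens on one carbon would also steady the reactant of the hydroxy member, but the forecaster judged that the gain at the transition state should weigh more. It therefore expected the hydroxy member to have the lower barrier, by a moderate margin.

A word on conventions: barriers are counted from the minimum at the reactant end of the path; unless something else is named they are given in electronic energy, in the gas phase, at ωB97M-V/def2-TZVP//B3LYP-D3(BJ)/def2-SVP. On the order of the two members, the blind forecast that the hydroxy member would have the lower barrier holds: the barrier in electronic energy above the minimum at the reactant end of the path at ωB97M-V/def2-TZVP//B3LYP-D3(BJ)/def2-SVP in the gas phase for the hydroxy member, 70.7 kcal/mol, is lower than that for the hydrogen member, 74.3 kcal/mol. The blind forecast of 4.0 kcal/mol for the gap by which the hydroxy member would lie below the other, both barriers taken in electronic energy above the minimum at the reactant end of the path at ωB97M-V/def2-TZVP//B3LYP-D3(BJ)/def2-SVP in the gas phase, came out 0.4 kcal/mol too large, which counts as a hit. Stated directly, the barrier in electronic energy above the minimum at the reactant end of the path at ωB97M-V/def2-TZVP//B3LYP-D3(BJ)/def2-SVP in the gas phase of the hydroxy member lies 3.6 kcal/mol below that of the hydrogen member.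

Now look at each transition state. The group stands on C2, and the bond that C2 gives up comes up for inspection: C2-O6 at the transition state of the hydroxy member, 1.96 Å, is longer than that bond at the transition state of the hydrogen member, 1.87 Å. For the bond to nitrogen, C2-N1 at the transition state of the hydroxy member, 1.91 Å, is longer than that bond at the transition state of the hydrogen member, 1.80 Å. As to position on the path, the transition state is central in both members.

Then the charges, for which the charges are IAO charges and the bond orders are of Wiberg's kind, in the IAO basis, at B3LYP-D3(BJ)/def2-SVP. At the carbon that bears the change, the charge on C2 at the transition state of the hydroxy member, 0.17 e, is more positive than that at the transition state of the hydrogen member, -0.14 e. At the oxygen it departs from, the charge on O6 at the transition state of the hydrogen member, -0.56 e, is more positive than that at the transition state of the hydroxy member, -0.60 e. The endpoints differ too: the reaction energy in electronic energy between the minima at the two ends of the path at ωB97M-V/def2-TZVP//B3LYP-D3(BJ)/def2-SVP in the gas phase for the hydrogen member, 9.7 kcal/mol, is lower than that for the hydroxy member, 17.3 kcal/mol.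

Which charge on N1 goes with the lower barrier in this pair?

In this pair the lower barrier in electronic energy above the minimum at the reactant end of the path at ωB97M-V/def2-TZVP//B3LYP-D3(BJ)/def2-SVP in the gas phase goes with the more negative charge on N1 at the transition state.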